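`C[Si](C)(C)O[C@H:2]1[CH2:3][C:1](=O)[CH2:8]1`

C3-C2 breaks and C8-C1 breaks, C3-C1 rises to a double bond, and C2-C8 rises to a double bond; between these four carbon atoms no new connection is made. All four of these bonds belong to a single ring, and the two that break lie on opposite edges of it. The reaction as drawn is `C[Si](C)(C)O[C@H:2]1[CH2:3][C:1](=O)[CH2:8]1>>C[Si](C)(C)O[CH:2]=[CH2:8].O=[C:1]=[CH2:3]`. The starting material is `C[Si](C)(C)OC1CC(=O)C1`, with its reacting atoms labelled `C[Si](C)(C)O[C@H:2]1[CH2:3][C:1](=O)[CH2:8]1`: a cyclobutanone whose ring runs C1, C3, C2, C8 and back to C1. C1 is the carbonyl carbon and carries the ketone oxygen. C3 and C8 are the two methylene carbons on either side of it, and neither bears a substituent. C2 lies across the ring from C1, is joined to both methylene carbons, and carries one hydrogen and a trimethylsilyloxy group. That group is the only substituent on the ring: its oxygen is bound directly to C2, and its silicon bears three methyl groups. Two molecules come out of the ring, and the four-membered ring is gone in both. C2 and C8 make up the trimethylsilyl vinyl ether `[CH2:8]=[CH:2]O[Si](C)(C)C`. In it, C2 is the alkene carbon that keeps the hydrogen and the intact trimethylsilyloxy group, and C8 is the methylene end. C1 and C3 make up the ketene `[CH2:3]=[C:1]=O`. In it, C1 is the central carbon, still bound to the ketone oxygen, and C3 is the methylene end. Every hydrogen stays on the carbon that carried it in the ring. The silyl ether oxygen ends up on the alkene, and the ketone oxygen ends up on the ketene. 32 reactions that we have computed ourselves make up a card of this reaction's class: each, as drawn, a [2+2] cycloreversion of a cyclobutanone to a ketene and an alkene, each with a path that joins its two ends; all of them start from a 2-substituted cyclobutanone or a 3-substituted cyclobutanone. At ωB97M-V/def2-TZVP//B3LYP-D3(BJ)/def2-SVP in the gas phase, all energies are electronic; a barrier counts from the minimum at the reactant end of the path. The card's barriers have a median of 55.2 kcal/mol; eight of ten lie between 49.3 kcal/mol and 58.6 kcal/mol. As an estimate for a member left out, the median of the others has a mean absolute error of 3.6 kcal/mol; for 41% of the members it lies within two kcal/mol. For this reaction the estimate, the median of the other members, is 55.3 kcal/mol. The calculation gives a barrier of 44.8 kcal/mol. That lies under the lower end of the span of the card's middle eight tenths. The estimate is 10.5 kcal/mol too high; this miss is larger than the card's mean error, 3.6 kcal/mol. At the saddle point, C3-C2: between 2.46 Å and 2.65 Å in eight of ten of the card's reactions, 2.58 Å by the card's estimate, 2.63 Å in the calculation; C8-C1: between 1.68 Å and 1.81 Å in eight of ten of the card's reactions, 1.73 Å by the card's estimate, 1.68 Å in the calculation. The saddle point is central, judged by how far the bond changes have come.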